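Two bonds to settle in `COC(OC)[CH2:8][C:3]Cl>>COC(OC)/[CH:8]=[CH:3]\Cl`: H8-C3 forms and H8-C8 breaks. I read the left side. C3 carries the chlorine and has one other neighbour, C8. C8 carries H8, a second hydrogen and the carbon with the two methoxy groups. Now the right side. The former H8 is bonded to C3, and a double bond joins C8 and C3. So H8 moves from C8 to C3, and C8-C3 rises to a double bond. That settles the bookkeeping. The step drawn here, read from left to right, is a 1,2-shift of hydrogen in a singlet carbene.

Now I fix what I want to know. How high is the barrier of this step? From which point do I count it? What number comes out when the same geometries are taken to another level?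

I settle the ground rules before I write any energy. The level is ωB97M-V/def2-TZVP//B3LYP-D3(BJ)/def2-SVP in the gas phase and the energies are given in electronic energy, unless something else is named; a barrier is counted from the reactant at its lowest located minimum. My main number is a barrier in electronic energy above the reactant at its lowest located minimum at ωB97M-V/def2-TZVP//B3LYP-D3(BJ)/def2-SVP in the gas phase that comes to 11.5 kcal/mol.

Now the zero. The reactant end of the path is a minimum, and I treat it as a starting point of its own. For that zero I note a barrier in electronic energy above the minimum at the reactant end of the path at ωB97M-V/def2-TZVP//B3LYP-D3(BJ)/def2-SVP in the gas phase that comes to 11.5 kcal/mol.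

Next the level. I keep the geometries and change the energy method. The barrier in electronic energy above the reactant at its lowest located minimum in the gas phase, always with the saddle point and the minima on both sides as optimised at B3LYP-D3(BJ)/def2-SVP, comes to 11.8 kcal/mol at B3LYP-D3(BJ)/def2-SVP, 9.9 kcal/mol at PBE0-D3(BJ)/def2-SVP, 10.5 kcal/mol at PBE0-D3(BJ)/def2-TZVP and 11.5 kcal/mol at ωB97M-V/def2-TZVP. I take the shifts one at a time. Set against B3LYP-D3(BJ)/def2-SVP, PBE0-D3(BJ)/def2-SVP//B3LYP-D3(BJ)/def2-SVP lowers the barrier, counted from the reactant at its lowest located minimum, by 1.9 kcal/mol, both in electronic energy in the gas phase. I move on to the next one. Set against B3LYP-D3(BJ)/def2-SVP, PBE0-D3(BJ)/def2-TZVP//B3LYP-D3(BJ)/def2-SVP lowers the barrier, counted from the reactant at its lowest located minimum, by 1.3 kcal/mol, both in electronic energy in the gas phase.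

That leaves the end of the step, where the drawn path arrives at `COC(/C=C\Cl)OC`. The calculation finds a -58.6 kcal/mol reaction energy in electronic energy between the minima at the two ends of the path at B3LYP-D3(BJ)/def2-SVP in the gas phase. I also note a -56.2 kcal/mol reaction energy in electronic energy between the minima at the two ends of the path at ωB97M-V/def2-TZVP//B3LYP-D3(BJ)/def2-SVP in the gas phase.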